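Start with what you can read off the structures, and here they are: `C/[N+:7]([CH2-:4])=[CH:1]/[C:10](C)=[O:9].C[C:6]#[C:8]C=O>>C[N:7]1[CH2:4][C:8](C=O)=[C:6](C)[C@H:1]1[C:10](C)=[O:9]`. As drawn, from left to right, this step is a 1,3-dipolar cycloaddition of an azomethine ylide to an alkyne.

What sits on the reacting atoms? In the ylide, C4 is a methylene end with a formal negative charge, and N7, which carries a methyl group, holds the formal positive charge. C1, doubly bonded to N7, carries one hydrogen and an acetyl group, with C10 as the carbonyl carbon of that group and O9 as its oxygen. And the partner? It is a four-carbon alkyne in which C6 bears a methyl group and C8 bears a formyl group.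

What do you find on the other side of the arrow? You find one molecule, and it is a ring. The ring has five members, one nitrogen and four carbons. Which bonds are new? C1-C6 forms and C4-C8 forms. And what is gone? C6-C8, a triple bond in the alkyne, is a double bond in the ring. The double bond at N7 is gone as well: N7 has three single bonds in the product, to its methyl group, to C4 and to C1, and both formal charges have disappeared. C1 is a stereocentre in the product, and the drawing gives it one configuration.

Only the level of the energy changes: the geometries are those of B3LYP-D3(BJ)/def2-SVP; electronic energies in the gas phase are used throughout; by reaction energy is meant the difference between the separate, relaxed molecules of the two sides. At B3LYP/def2-SVP this step's reaction energy is -63.1 kcal/mol; at B3LYP-D3(BJ)/def2-SVP it is -72.2 kcal/mol, a shift of -9.1 kcal/mol. Within the class, over 482 counted steps, the shift has a median of -7.4 kcal/mol, eight of ten from -9.2 kcal/mol to -6.0 kcal/mol; this step is among those counted and lies inside that span. With a further step of this class in hand, its reaction energy at B3LYP/def2-SVP less 7.4 kcal/mol stands for the one at B3LYP-D3(BJ)/def2-SVP, with a margin of 1.8 kcal/mol (how far the span above reaches from its median); such a margin covers the move from one level to the other and says nothing of the error left at the second. This step by the rule: -63.1 kcal/mol less 7.4 kcal/mol comes to -70.5 kcal/mol; the value computed at B3LYP-D3(BJ)/def2-SVP is -72.2 kcal/mol; 1.7 kcal/mol apart, inside the margin.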